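`CC[C:2](/[CH:7]=[N:5]/C(C)C)=[N+:4]=[N-:8]`

An ethyl group sits on C2, a single hydrogen on C7 and an isopropyl group on N5, while N4 and N8 bear no substituent, in the reaction as drawn: `CC[C:2](/[CH:7]=[N:5]/C(C)C)=[N+:4]=[N-:8]>>CC[c:2]1[cH:7][n:5](C(C)C)[n:8][n:4]1`. As drawn, from left to right, this step is a ring closure of an alpha-diazoimine to a 1,2,3-triazole. The reactant is an open-chain molecule: a diazo unit on C2 and an imine unit, the double bond N5-C7, stand at the two ends of the single bond C7-C2. N4 carries a formal positive charge and the end atom N8 a formal negative charge. The reacting atoms lie in a chain in the order N8, N4, C2, C7, N5, with N8 and N5 as its two ends, unbonded in the reactant. The product is a neutral molecule with a five-membered ring, and those same five atoms are its ring atoms. One new bond appears on the product side: N5-N8 forms and closes the ring. The drawing marks no pair of atoms that is bonded on the left and unbonded on the right, and the other changes are changes of bond order. C7-C2 rises to a double bond. N5-C7 drops to a single bond, and so does C2-N4. The formal charges on N4 and N8 are gone on the product side. The class is one in which one molecule becomes another; a reaction energy here is the product side's energy less the reactant side's, taken between the reactant and the product, each at its lowest located minimum; geometries, harmonic frequencies and energies are all computed at B3LYP-D3(BJ)/def2-SVP in the gas phase; ideal gases, 1 atm for each species, 298.15 K: so the free energies are defined; the entropy term is the step's change of entropy times minus the temperature, and entropy that is lost gives that term a plus sign. This step has an electronic reaction energy of -22.3 kcal/mol; in free energy it stands at -19.4 kcal/mol: a correction of +2.9 kcal/mol. As many molecules come out as went in, so free motion is neither won nor lost to speak of: the entropy term alone comes to +1.5 kcal/mol; zero-point energy and thermal enthalpy make up the other +1.4 kcal/mol of the correction. Whatever the class, over 17,607 computed steps in which one molecule becomes another, the largest with 26 non-hydrogen atoms, the corrections centre on a median of +0.1 kcal/mol, with four in five between -1.6 kcal/mol and +3.1 kcal/mol; without a class to go by, the rule by the count of molecules gives the estimate: the electronic reaction energy itself, with a margin of 3.0 kcal/mol. In this one class 92 steps are counted: median correction +3.1 kcal/mol, four fifths of them between +2.3 kcal/mol and +3.7 kcal/mol; this step lies inside that range. The class's rule gives a further step's reaction energy in free energy as its electronic reaction energy plus 3.1 kcal/mol, and its margin is 0.8 kcal/mol (how far that range reaches from its median: at least four in five of the counted steps stay within that margin); what the margin covers is the correction's spread, not the error of a reaction energy. Worked on this step, the rule by the count of molecules keeps -22.3 kcal/mol; the calculation has -19.4 kcal/mol; the two lie 2.9 kcal/mol apart, inside the count's margin of 3.0 kcal/mol. The class's rule yields -22.3 kcal/mol plus 3.1 kcal/mol, that is -19.2 kcal/mol, and leaves 0.2 kcal/mol to the computed -19.4 kcal/mol: inside the class's margin of 0.8 kcal/mol; on this step the class's rule is the closer of the two.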